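`C[C:4]#[N+:1][S-:3].C[C:5](C)=[N:7]CC#N`

I start with the atoms as drawn. C4 carries a methyl group and a triple bond to N1. N1 has the formal plus charge, and S3, bonded to it, has the formal minus charge. In the other molecule, C5 carries two methyl groups and a double bond to N7. N7 carries a cyanomethyl group.

Here is the step: `C[C:4]#[N+:1][S-:3].C[C:5](C)=[N:7]CC#N>>C[C:4]1=[N:1][S:3][N:7](CC#N)[C:5]1(C)C`.

As drawn, from left to right, this step is a 1,3-dipolar cycloaddition of a nitrile sulfide to an imine. This way round is computed here as a rival to the other one; whether partners of these two kinds take it in an experiment is not said here.

Now I read off what has to change. Two bonds form: C4-C5 and S3-N7. C5-N7 drops to a single bond. C4-N1 is drawn triple on the left and double on the right. The product is a ring of five atoms: C4, N1, S3, N7 and C5.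

Next I go to the saddle point. It and the minima on both sides were optimised at B3LYP-D3(BJ)/def2-SVP, and every other level is a single point on those geometries. Which way does each other level shift the barrier, and by how much? How high is the barrier at each level?

I need a convention before any energy. Barriers are counted from the separated molecules; unless something else is named they are given in electronic energy, in the gas phase, at B3LYP-D3(BJ)/def2-SVP.

I take the shifts in a fixed order: one functional through its three basis sets, then the other functional. I begin here: set against B3LYP-D3(BJ)/def2-SVP, M06-2X/6-31G(d)//B3LYP-D3(BJ)/def2-SVP raises the barrier, counted from the separated molecules, by 5.7 kcal/mol, both in electronic energy in the gas phase. Next, set against B3LYP-D3(BJ)/def2-SVP, M06-2X/6-311+G(d,p)//B3LYP-D3(BJ)/def2-SVP raises the barrier, counted from the separated molecules, by 6.3 kcal/mol, both in electronic energy in the gas phase. Third in the row, set against B3LYP-D3(BJ)/def2-SVP, M06-2X/def2-TZVP//B3LYP-D3(BJ)/def2-SVP raises the barrier, counted from the separated molecules, by 7.9 kcal/mol, both in electronic energy in the gas phase. Now I change functional, and set against B3LYP-D3(BJ)/def2-SVP, PBE0-D3(BJ)/def2-TZVP//B3LYP-D3(BJ)/def2-SVP raises the barrier, counted from the separated molecules, by 2.8 kcal/mol, both in electronic energy in the gas phase.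

Now the heights, in the same order. I write down a 12.0 kcal/mol barrier in electronic energy above the separated molecules at B3LYP-D3(BJ)/def2-SVP in the gas phase as my reference. Next stands a 17.7 kcal/mol barrier in electronic energy above the separated molecules at M06-2X/6-31G(d)//B3LYP-D3(BJ)/def2-SVP in the gas phase. Then I have an 18.3 kcal/mol barrier in electronic energy above the separated molecules at M06-2X/6-311+G(d,p)//B3LYP-D3(BJ)/def2-SVP in the gas phase. After that comes a 19.9 kcal/mol barrier in electronic energy above the separated molecules at M06-2X/def2-TZVP//B3LYP-D3(BJ)/def2-SVP in the gas phase. The row closes with a 14.8 kcal/mol barrier in electronic energy above the separated molecules at PBE0-D3(BJ)/def2-TZVP//B3LYP-D3(BJ)/def2-SVP in the gas phase.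

One question stays open: where does the product stand against the separated molecules at each level? I note a reaction energy in electronic energy between the separate, relaxed molecules of the two sides at B3LYP-D3(BJ)/def2-SVP in the gas phase that comes to -26.1 kcal/mol. Beside it I put a reaction energy in electronic energy between the separate, relaxed molecules of the two sides at M06-2X/6-31G(d)//B3LYP-D3(BJ)/def2-SVP in the gas phase that comes to -30.0 kcal/mol. Then I add a reaction energy in electronic energy between the separate, relaxed molecules of the two sides at M06-2X/6-311+G(d,p)//B3LYP-D3(BJ)/def2-SVP in the gas phase that comes to -28.7 kcal/mol. Next comes a reaction energy in electronic energy between the separate, relaxed molecules of the two sides at M06-2X/def2-TZVP//B3LYP-D3(BJ)/def2-SVP in the gas phase that comes to -28.8 kcal/mol. I end with a reaction energy in electronic energy between the separate, relaxed molecules of the two sides at PBE0-D3(BJ)/def2-TZVP//B3LYP-D3(BJ)/def2-SVP in the gas phase that comes to -32.5 kcal/mol.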